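The bonds to make and break can be read from the drawing: `CC(=O)OC[C:6]#[N+:5][CH-:2]/[CH:8]=[N:3]/C>>CC(=O)OC[c:6]1[n:3](C)[cH:8][cH:2][n:5]1`. The step drawn here, read from left to right, is a ring closure of a C-imidoyl nitrile ylide to an imidazole. C6-N3 forms, and no bond breaks. The reactant has an open chain of five atoms running from C6 through N5, C2 and C8 to N3. C6 is triple-bonded to N5, which carries the formal positive charge. C2, bonded to N5, has one hydrogen and carries the formal negative charge. C8 also has one hydrogen and is double-bonded to N3, the chain end that bears a methyl group. At the other end, C6 bears a methylene group linked through oxygen to an acetyl group, which makes an acetate ester. The new bond joins the two chain ends, so a five-membered ring closes. C8-N3 drops to a single bond, C2-C8 rises to a double bond, and C6-N5 drops to a double bond. The product carries no formal charges, and C6 stands between the two ring nitrogens. A solvent model enters by single points alone, on the geometries optimised in the gas phase; one level serves throughout, B3LYP-D3(BJ)/def2-SVP, and the energies are electronic; as its zero a barrier has the reactant at its lowest located minimum. From the gas phase to a conductor-like polarizable continuum model of toluene this step's barrier goes from 3.3 kcal/mol to 3.9 kcal/mol: the change of medium shifts the barrier by +0.6 kcal/mol. With 77 steps of this class counted, the shifts centre on a median of +0.5 kcal/mol, with eight of ten inside +0.2 kcal/mol to +0.7 kcal/mol; this step, itself counted, lies within that span. When a further step of the class is taken up, the barrier in the conductor-like model of toluene is estimated as the one in the gas phase plus 0.5 kcal/mol; the margin that goes with the estimate is 0.3 kcal/mol, the farthest that the span runs from its median; the margin speaks of the shift alone and leaves open whether the continuum model is right; the margin of this class is larger than half of its median shift (0.3 kcal/mol against 0.5 kcal/mol): in eight of ten counted steps the barrier shifts the same way, by +0.2 kcal/mol at one end and +0.7 kcal/mol at the other, so the class gives the direction and not the size. With this step's own numbers the rule reads 3.3 kcal/mol plus 0.5 kcal/mol, or 3.8 kcal/mol, beside 3.9 kcal/mol computed in the conductor-like model of toluene, a distance of 0.1 kcal/mol, inside the margin; the barrier in the gas phase, left as it is, lies 0.6 kcal/mol from the value computed in the conductor-like model of toluene.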